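Let me start with what our forecaster could see, and what it could not. It had the drawn structures and the list of bonds that change; it had no energy and no distance from any calculation. You get the same view now: `C(C)(c1cc(cc(c1)-c1cnc(cc1)[C@@]([NH2+:9]CCC)(OCC(F)(F)F)[O-:7])C(C)(C)C)(C)C.[O:10]=[c:2]1cccc[nH:3]1>>CC(c1cc(cc(C(C)(C)C)c1)-c1cnc(cc1)[C@@](OCC(F)(F)F)([OH:7])[NH:9]CCC)(C)C.[n:3]1[c:2](cccc1)[OH:10]`

The drawing shows a proton relay through 2-pyridone that turns a zwitterionic tetrahedral adduct into the neutral form.

What can you read off the drawing? On the left stands the substrate, where one carbon bears N9, O7, a trifluoroethoxy group and a substituted pyridine ring. N9 carries H9 and a formal positive charge, and O7 carries a formal negative charge. Beside it lies the pyridone, with H3 on N3 and O10 on C2. N9-H9 breaks and N3-H3 breaks; O7-H3 forms and H9-O10 forms. In the products O7 bears the former H3 and O10 bears the former H9.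

How high should the barrier be? The forecaster reasoned that a charge-separated adduct should lie high in the gas phase because nothing would stabilise the separated charges. It argued that removing that separation should release far more energy than moving the pyridone to its hydroxy tautomer would cost. The forecaster concluded that the transition state should be very early. It pictured the reactants in a shallow basin, and it expected the barrier to be set by that basin alone.

And where should the two protons sit at the saddle point? The forecaster judged O7 a very strong base and the most powerful driving site. It expected H3 to be roughly shared, somewhat closer to N3. It reasoned that O10 would draw strongly on H9 only once that oxygen had developed anionic character. H9 should then remain mostly bound to N9, in a short contact to O10.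

Now for the calculation. The measure is gas-phase electronic energy, from the reactant-side minimum; in that minimum the molecules form one complex. A neural network potential named OrbMol v2 supplied both energies and geometries.

So how high is the climb? This step has a barrier of 6.0 kcal/mol. The blind forecast of 2.0 kcal/mol for the barrier turned out 4.0 kcal/mol too low. The barrier starts from a single conformer and arrangement of the partners, and a lower one is not ruled out.

What about the energy balance? The calculation assigns the step a -2.3 kcal/mol reaction energy from the first minimum to the last, where the products stay together as one complex.

Take H3 next. The reactant side has N3-H3 of length 1.05 Å in the path's first minimum, and the saddle point has N3-H3 of length 1.28 Å in the transition structure. On the product side you find O7-H3 at 1.00 Å at the product end of the path, and the optimised saddle point has O7-H3 at 1.20 Å at the saddle. The forecast of 1.30 Å for O7-H3 lay 0.10 Å too long. The guess that H3 would sit somewhat closer to N3 did not hold, since it lies closer to O7.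

Bond orders offer you a second measure of the same structure. Wiberg bond orders come from GFN2-xTB. Around H3, the saddle point has an N3-H3 bond order of 0.43 at the transition state beside an O7-H3 bond order of 0.44. Around H9, it has an N9-H9 bond order of 0.51 beside an H9-O10 bond order of 0.35. In the pyridone ring, the computed structure carries an O10-C2 bond order of 1.34.

Last, what about the distances around H9? The reactant side has N9-H9 of length 1.05 Å at the reactant end of the path, and the saddle point has N9-H9 at 1.22 Å in the transition state. N3-H3 at the saddle point, 1.28 Å, is longer than N9-H9, 1.22 Å. On the product side you read H9-O10 at 0.99 Å at the end of the path, and the saddle point has H9-O10 measuring 1.29 Å at the saddle. The guess of 1.50 Å for H9-O10 turned out 0.21 Å too long. By both distances and bond orders, the transition state lies later than the very early one that was forecast. The potential imitates ωB97M-V with def2-TZVPD. A correction fitted to DFT on steps of this kind lowered the energy of the saddle point by three tenths of a kcal/mol. The electronic energies include no zero-point energy, and a hydrogen moves in this step.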